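Let us start with what stands on the board. The reactant is `C[C:9](=O)[C@@:4]1(O)C[CH-:6][O+:3]=[N:2]1`, a five-membered ring. C4 carries a hydroxyl group and the acetyl group, whose carbonyl carbon is C9, and C4 is bonded to N2. N2 is drawn with a double bond to O3, which bears the formal positive charge. O3 is bonded to C6, the ring carbon that bears the formal negative charge, and one methylene group links C6 with C4.

Now the product, `C[C:9](=O)[CH:6]1C[C:4](O)=[N:2][O:3]1`. The ring is still five-membered, and the acetyl group now stands on C6. The C4-C9 bond breaks. The C6-C9 bond forms. The C4-N2 bond rises to a double bond, the N2-O3 bond drops to a single bond, the hydroxyl group stays on C4, and the formal charges are gone. So the acetyl group moves across the ring, from the carbon next to the nitrogen to the carbon next to the oxygen.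

How high is the saddle point for this migration, and how does that height depend on the level at which we evaluate it? The saddle point and the minima on both sides were optimised at B3LYP-D3(BJ)/def2-SVP, and the other levels are single points on those geometries. For the bookkeeping, barriers are counted from the minimum at the reactant end of the path; unless something else is named they are given in electronic energy, in the gas phase, at B3LYP-D3(BJ)/def2-SVP.

We take the shifts before the heights themselves. What does leaving out the dispersion term do? Here set against B3LYP-D3(BJ)/def2-SVP, B3LYP/def2-SVP//B3LYP-D3(BJ)/def2-SVP moves the barrier, counted from the minimum at the reactant end of the path, by 0.6 kcal/mol, which counts as about the same, both in electronic energy in the gas phase. Next on our board is the second single-point level, where set against B3LYP-D3(BJ)/def2-SVP, M06-2X/def2-TZVP//B3LYP-D3(BJ)/def2-SVP raises the barrier, counted from the minimum at the reactant end of the path, by 1.3 kcal/mol, both in electronic energy in the gas phase. For the third one, set against B3LYP-D3(BJ)/def2-SVP, ωB97M-V/def2-TZVP//B3LYP-D3(BJ)/def2-SVP raises the barrier, counted from the minimum at the reactant end of the path, by 1.3 kcal/mol, both in electronic energy in the gas phase.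

With the shifts written down, we put the barriers beside each other in the same order of levels: the barrier in electronic energy above the minimum at the reactant end of the path in the gas phase, always with the saddle point and the minima on both sides as optimised at B3LYP-D3(BJ)/def2-SVP, comes to 20.8 kcal/mol at B3LYP-D3(BJ)/def2-SVP, 21.4 kcal/mol at B3LYP/def2-SVP, 22.1 kcal/mol at M06-2X/def2-TZVP and 22.2 kcal/mol at ωB97M-V/def2-TZVP.

What remains is where the path ends, and we write that in a corner of its own. At the geometry's own level the calculation gives a reaction energy in electronic energy between the minima at the two ends of the path at B3LYP-D3(BJ)/def2-SVP in the gas phase that comes to -44.1 kcal/mol. Beside it we write a reaction energy in electronic energy between the minima at the two ends of the path at B3LYP/def2-SVP//B3LYP-D3(BJ)/def2-SVP in the gas phase that comes to -44.6 kcal/mol. Below that goes a reaction energy in electronic energy between the minima at the two ends of the path at M06-2X/def2-TZVP//B3LYP-D3(BJ)/def2-SVP in the gas phase that comes to -48.0 kcal/mol. The corner closes with a reaction energy in electronic energy between the minima at the two ends of the path at ωB97M-V/def2-TZVP//B3LYP-D3(BJ)/def2-SVP in the gas phase that comes to -47.5 kcal/mol.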